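The forecaster worked from the structures, the bonds that change, the level and the medium; it saw no number of the calculation. What it could not see were the energies, the lengths and the charges of the transition state.

The step as drawn is `C[S:7]Cc1ccccc1Cl.COC(=O)[CH2:9][Cl:2]>>COC(=O)[CH2:9][S@+:7](C)Cc1ccccc1Cl.[Cl-:2]`.

As drawn, from left to right, this step is a bimolecular alkylation of a sulfide by an alkyl halide to a sulfonium salt.

Partner A is `C[S:7]Cc1ccccc1Cl`, which bears S7, and partner B is `COC(=O)[CH2:9][Cl:2]`, which bears Cl2 and C9.

S7 carries a methyl group and a methylene group joined to a benzene ring, and that ring has a chlorine on the carbon next to the point of attachment. C9 is a methylene carbon joined to Cl2 and to the carbonyl carbon of the methyl ester. The drawing requires that S7-C9 forms and that C9-Cl2 breaks. S7 ends with three carbon neighbours and a positive formal charge, and Cl2 leaves as chloride.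

The forecaster thought that the carbonyl next to C9 would make reaction at that carbon unusually easy, with the developing orbital at C9 conjugated to the carbonyl group. It judged that a primary, open carbon would admit the sulfur at small cost. The ring chlorine was thought to be remote from S7 and to weaken the sulfur only slightly. The forecaster expected the joining of two molecules into one to add to the free-energy barrier. The forecaster inferred a single value for that barrier from these points.

The forecaster expected C9-Cl2 to be stretched moderately at the transition state. It expected S7-C9 to be still long there, since sulfur bonds should be longer at equilibrium than carbon-chlorine bonds. The forecaster reasoned that the charge separation and the conjugated centre should place the transition state midway along the path.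

The calculation now takes up the same step, beginning with the separate partners. Partner A offers the HOMO of partner A at -6.3 eV at B3LYP-D3(BJ)/ma-def2-SVP (with p functions on hydrogen), and partner B offers the LUMO of partner B at -0.5 eV at B3LYP-D3(BJ)/ma-def2-SVP (with p functions on hydrogen). The gap from the HOMO of partner A to the LUMO of partner B at B3LYP-D3(BJ)/ma-def2-SVP (with p functions on hydrogen), 5.8 eV, is smaller than the gap from the HOMO of partner B to the LUMO of partner A at B3LYP-D3(BJ)/ma-def2-SVP (with p functions on hydrogen), 7.1 eV.

The calculation locates a transition state with a single imaginary frequency of 414i cm-1. Along the path the bonds change in one stage.

The bond that must break comes next. The path opens with C9-Cl2 at 1.83 Å at the reactant end of the path, and the saddle point has C9-Cl2 at 2.36 Å at the transition state. The forecast of 2.25 Å for C9-Cl2 came out 0.11 Å too short, which counts as a hit.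

The new bond is the other half of the geometry. The path closes with S7-C9 at 1.82 Å at the product end of the path, and the saddle point has S7-C9 at 2.44 Å at the transition state. The forecast of 2.45 Å for S7-C9 came out 0.01 Å too long, which counts as a hit.

The energies can now be taken up. The level is ωB97M-V/def2-TZVP//B3LYP-D3(BJ)/ma-def2-SVP (with p functions on hydrogen) in a conductor-like polarizable continuum model of acetonitrile and the energies are given in free energy (harmonic, 1 M), unless something else is named; a barrier is counted from the separated molecules; the geometries were optimised in that medium too.

The cost of reaching the geometry of the transition state divides between the two partners. The electronic distortion energy of partner B at B3LYP-D3(BJ)/ma-def2-SVP (with p functions on hydrogen) in a conductor-like polarizable continuum model of acetonitrile, 27.7 kcal/mol, is larger than that of partner A, 1.0 kcal/mol. Against this stands an electronic interaction energy of -18.9 kcal/mol between the two distorted partners at the transition state at B3LYP-D3(BJ)/ma-def2-SVP (with p functions on hydrogen) in a conductor-like polarizable continuum model of acetonitrile.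

The overall step carries an 8.1 kcal/mol reaction energy in free energy (harmonic, 1 M) between the separate, relaxed molecules of the two sides at ωB97M-V/def2-TZVP//B3LYP-D3(BJ)/ma-def2-SVP (with p functions on hydrogen) in a conductor-like polarizable continuum model of acetonitrile.

The climb itself appears in two forms. The step has a barrier in electronic energy above the separated molecules at B3LYP-D3(BJ)/ma-def2-SVP (with p functions on hydrogen) in a conductor-like polarizable continuum model of acetonitrile that comes to 9.7 kcal/mol.

The optimised path also yields a barrier in free energy (harmonic, 1 M) above the separated molecules at ωB97M-V/def2-TZVP//B3LYP-D3(BJ)/ma-def2-SVP (with p functions on hydrogen) in a conductor-like polarizable continuum model of acetonitrile that comes to 30.9 kcal/mol. The blind forecast of 20.0 kcal/mol for the barrier in free energy (harmonic, 1 M) above the separated molecules at ωB97M-V/def2-TZVP//B3LYP-D3(BJ)/ma-def2-SVP (with p functions on hydrogen) in a conductor-like polarizable continuum model of acetonitrile came out 10.9 kcal/mol too low.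

What remains is the electronic character of the transition state. Charges are IAO charges and bond orders are Wiberg bond orders in the IAO basis, at B3LYP-D3(BJ)/ma-def2-SVP (with p functions on hydrogen).

The reactant end of the path has a charge of -0.13 e on Cl2 at the reactant end of the path, and the transition state has a charge of -0.60 e on Cl2 at the transition state. The same two points on the sulfur give a charge of 0.06 e on S7 at the reactant end of the path and a charge of 0.33 e on S7 at the transition state. Partner A has given up 0.40 e of charge at the transition state, and partner B has taken up 0.40 e of charge at the transition state.

The transition state shows S7-C9 with a bond order of 0.40 at the transition state and C9-Cl2 with a bond order of 0.42. S7-C9 has covered 41% of the way to its product bond order, and C9-Cl2 has covered 57% of the way to its product bond order. C9-Cl2 is further along than S7-C9 at the transition state. On average the two forming and breaking bonds stand at 49% of their change in bond order at the transition state, and the step has a synchronicity of 0.84 at the transition state. As to where the transition state stands, the blind forecast that the transition state would be central holds: the saddle point is central.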